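Look at the two molecules before you think about any energy. The azide `Fc1ccc([N:7]=[N+:2]=[N-:8])cc1` is a chain of three nitrogens: N7 carries the fluorophenyl ring, N2 sits in the middle with the formal positive charge, and N8 is the bare end with the formal negative charge. The alkene `C[C:3](C)=[CH2:6]` has two unlike ends as well: C3 bears both methyl groups, and C6 is a plain methylene.

What can happen when they meet? The ends of the azide add across the double bond, and the reacting atoms N7, N2, N8, C3 and C6 close a ring. There are two ways to line the partners up. In the path called substituted carbon at substituted nitrogen, N7-C3 forms and N8-C6 forms, which gives `C[C:3]1(C)[CH2:6][N:8]=[N:2][N:7]1c1ccc(F)cc1`. In the path called substituted carbon at terminal nitrogen, N7-C6 forms and N8-C3 forms, which gives `CC1(C)CN(c2ccc(F)cc2)N=N1`. The same five atoms make up the ring at each transition state; only the pairing differs.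

Which pairing would you bet on from the drawings alone? The forecaster reasoned that the two methyl groups push electron density toward C6, and that C3 should be the carbon able to carry positive charge. It reasoned that N8 would be the electrophilic end of the azide, while N7 was thought to be the nucleophilic one. The forecaster pictured C6 bonding to N8 ahead of the other contact, with N7 expected to close onto C3 afterwards. The forecaster thought that the dimethyl carbon would have little room next to the nitrogen with the ring, and that this should trim the margin. The forecaster expected that the substituted carbon at substituted nitrogen path would have the lower barrier.

A word on conventions: what follows is electronic energy at ωB97M-V/def2-TZVP on geometries from B3LYP-D3(BJ)/def2-SVP in the gas phase wherever nothing else is named, with each barrier counted from the separated molecules. On the ranking of the two barriers, the blind forecast that the substituted carbon at substituted nitrogen path would have the lower barrier holds: the barrier in electronic energy above the separated molecules at ωB97M-V/def2-TZVP//B3LYP-D3(BJ)/def2-SVP in the gas phase on the substituted carbon at substituted nitrogen path, 19.9 kcal/mol, is lower than that on the substituted carbon at terminal nitrogen path, 21.4 kcal/mol. And the size of the difference? The blind forecast of 2.0 kcal/mol for the gap by which the substituted carbon at substituted nitrogen path would lie below the other, both barriers taken in electronic energy above the separated molecules at ωB97M-V/def2-TZVP//B3LYP-D3(BJ)/def2-SVP in the gas phase, came out 0.5 kcal/mol too large, which counts as a hit.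

From the common zero, then, the barrier in electronic energy above the separated molecules at ωB97M-V/def2-TZVP//B3LYP-D3(BJ)/def2-SVP in the gas phase of the substituted carbon at substituted nitrogen path lies 1.5 kcal/mol below that of the substituted carbon at terminal nitrogen path. In the calculation the substituted carbon at substituted nitrogen path is favoured over the substituted carbon at terminal nitrogen path, of the paths computed.

What sets the two transition states apart? You need one more convention here: charges are IAO charges and bond orders are Wiberg bond orders in the IAO basis, at B3LYP-D3(BJ)/def2-SVP. Start with position along the path: the transition state is early in both paths. How far have the new bonds come? The optimised structures answer that the mean share of their change in bond order that the two forming bonds have made at the transition state of the substituted carbon at terminal nitrogen path, 34%, and that at the transition state of the substituted carbon at substituted nitrogen path, 34%, are about the same. Now ask how evenly the bond changes share the work: the synchronicity at the transition state of the substituted carbon at substituted nitrogen path, 0.82, is smaller than that at the transition state of the substituted carbon at terminal nitrogen path, 0.95. Next look at the nitrogen that carries the ring: the charge on N7 at the transition state of the substituted carbon at substituted nitrogen path, -0.21 e, is more negative than that at the transition state of the substituted carbon at terminal nitrogen path, -0.18 e. The alkene carbons of the substituted carbon at substituted nitrogen path show 0.08 e on C3 at the transition state of the substituted carbon at substituted nitrogen path and -0.29 e on C6. On the other path the same two atoms carry 0.04 e on C3 at the transition state of the substituted carbon at terminal nitrogen path and -0.25 e on C6.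

What about the products? For the two rings, the reaction energy in electronic energy between the separate, relaxed molecules of the two sides at ωB97M-V/def2-TZVP//B3LYP-D3(BJ)/def2-SVP in the gas phase on the substituted carbon at terminal nitrogen path, -31.6 kcal/mol, is lower than that on the substituted carbon at substituted nitrogen path, -29.2 kcal/mol. Finally, you can look at the barriers at the level of the geometries themselves: the barrier in electronic energy above the separated molecules at B3LYP-D3(BJ)/def2-SVP in the gas phase on the substituted carbon at terminal nitrogen path, 15.1 kcal/mol, is higher than that on the substituted carbon at substituted nitrogen path, 13.4 kcal/mol.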